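A: The forecaster thought at once of a methyl shift. Here is the step: `[H]/N=C/[C:7](N)([CH:4]=[C:5]=C)[CH3:8]>>[H]/N=C/[C:7](N)=[CH:4]\[C:5](=C)[CH3:8]`. As drawn, C8-C7 breaks and C8-C5 forms. C7-C4 rises to a double bond and C5-C4 drops to a single bond. C8, C7, C4 and C5 are the reacting atoms.

B: What did it make of the cost?

A: The forecaster reasoned that a saturated carbon bridging two centres would make such a migration costly. It reasoned that the amino group and the imine carbon on the quaternary carbon would accommodate whatever develops there as the methyl leaves. The product was expected to be clearly the more stable side, since its new double bond would be conjugated with the imine and the amino group. The forecaster concluded that this gain should pull the barrier down somewhat.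

B: And the geometry at the top?

A: The methyl was expected to sit roughly symmetrically between its old and its new carbon. Both partial bonds should be stretched, and the forecaster pictured the breaking one as the slightly shorter of the two. The forecaster judged that the large reorganisation would keep the transition state central.

B: Then to the calculation, geometry before energy. Where does the methyl stand?

A: At the saddle point the reacting atoms form a ring of four atoms. The optimised structure has C8-C5 at 2.18 Å at the transition state. On that distance, the forecast of 2.15 Å for C8-C5 is 0.03 Å shorter than the calculated value and counts as a hit.

B: What does this bond become at the end?

A: The path ends with C8-C5 at 1.51 Å at the product end of the path.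

B: Now the bond that is given up.

A: It starts from C8-C7 at 1.54 Å at the reactant end of the path. At the top the calculation finds C8-C7 at 2.40 Å at the transition state. The forecast of 2.05 Å for C8-C7 is 0.35 Å shorter than the calculated value. The guess that the breaking bond would be the shorter of the two partial bonds does not hold: it is the longer one.

B: Distances are one measure. How far have the bonds come electronically?

A: A word on terms: by bond order is meant the Wiberg bond order in the IAO basis, by charge the IAO charge, at B3LYP-D3(BJ)/def2-SVP. The saddle point shows a bond order of 0.44 for C8-C5 at the transition state and a bond order of 0.30 for C8-C7. The two bonds of the carbon frame show a bond order of 1.18 for C7-C4 and a bond order of 1.66 for C5-C4.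

B: And as shares of the whole change?

A: C8-C5 has made 43% of its change in bond order, and C8-C7 has made 70% of its change in bond order. For the pair, the two forming and breaking bonds have made 56% of their change in bond order on average. Regarding where the saddle point lies on the path, the blind forecast that the transition state would be central holds: this is a central transition state.

B: Does the methyl carbon change its charge on the way?

A: The analysis assigns a charge of -0.40 e on C8 at the reactant end of the path and a charge of -0.49 e on C8 at the transition state.

B: Is there any stop along the way?

A: The path runs in one stage.

B: That leaves the energies. Which convention applies?

A: For all of them, the level is ωB97M-V/def2-TZVP//B3LYP-D3(BJ)/def2-SVP in the gas phase and the energies are given in electronic energy, unless something else is named; a barrier is counted from the minimum at the reactant end of the path. From end to end the step has a reaction energy of -15.4 kcal/mol in electronic energy between the minima at the two ends of the path at ωB97M-V/def2-TZVP//B3LYP-D3(BJ)/def2-SVP in the gas phase.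

B: How high is the climb?

A: The computed path has a barrier of 81.9 kcal/mol in electronic energy above the minimum at the reactant end of the path at ωB97M-V/def2-TZVP//B3LYP-D3(BJ)/def2-SVP in the gas phase. As to the height, the blind forecast of 45.0 kcal/mol for the barrier in electronic energy above the minimum at the reactant end of the path at ωB97M-V/def2-TZVP//B3LYP-D3(BJ)/def2-SVP in the gas phase lies 36.9 kcal/mol under the calculated value.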